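`c1c(-c2cn([C@@H]3O[C@@H]([C@@H](O)[C@H]3O)CO)c([c:5]c2OC[CH:7]=[CH2:4])=O)cccc1`

How far apart are C5 and C7 at the transition state of this step? The reaction as drawn is `c1c(-c2cn([C@@H]3O[C@@H]([C@@H](O)[C@H]3O)CO)c([c:5]c2OC[CH:7]=[CH2:4])=O)cccc1>>C([C@H]1O[C@H]([C@@H]([C@@H]1O)O)n1c(=O)[c:5]2[C@@H:7](COc2c(-c2ccccc2)c1)[CH2:4])O`. What happens here is an attack of an aryl radical on an allyl group that closes a five-membered ring.

Begin with the drawing. The reactant has a six-membered ring with a carbonyl group and a ring nitrogen, and that nitrogen carries a sugar ring. C5 is the ring carbon with the unpaired electron. It stands between the carbonyl carbon and the ring carbon that bears the oxygen of the allyl group. The ring carbon beyond that one carries the phenyl group. C7 is the inner alkene carbon of the allyl group, and C4 is its methylene end. C7-C5 forms. C4-C7 drops to a single bond. In the product the unpaired electron is drawn on C4, and the new ring holds C5, C7, the oxygen, the methylene carbon between that oxygen and C7, and the ring carbon bearing the oxygen.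

Which lengths do these two bonds have at the transition state? The computed structure shows a C7-C5 length of 2.44 Å at the saddle and C4-C7 at 1.33 Å at the saddle point. How does that second length compare with the two drawn species? Beside it stand C4-C7 at 1.32 Å at the path's start and C4-C7 at 1.49 Å at the end of the path. In the product the new bond shows a C7-C5 distance of 1.51 Å at the path's product end.

What does the saddle-point geometry cost in energy? For the energies, gas-phase electronic energy is meant, measured from the starting minimum. Behind the energies and coordinates stands a neural network potential, OrbMol v2. The step faces a barrier of 1.2 kcal/mol. And where does the step finish? The computation yields a -38.2 kcal/mol reaction energy, between the two end minima. A single starting conformer stands behind the barrier. The potential imitates ωB97M-V/def2-TZVPD.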